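Look at what sits around the reacting atoms in `O=C[c:3]1[cH:6][cH:9]o[cH:4]1.FC(F)[CH:8]=[O:5]>>O=C[C:3]1=[CH:6][C@H:9]2O[C@@H:4]1[C@H:8](C(F)F)[O:5]2`. The five-membered ring holds one oxygen, and that oxygen is bonded to both C4 and C9. A formyl group sits on C3, right next to C4, and C6, which carries a hydrogen, stands between C3 and C9. In the other molecule, C8 carries a difluoromethyl group and a hydrogen and is double-bonded to O5. Two bonds form, C4-C8 and C9-O5. C3-C6 rises to a double bond, C4-C3 and C6-C9 each drop to a single bond, and C8-O5 drops to a single bond. The transition state is exo, and its reacting atoms form a ring of six atoms.

The step drawn here, read from left to right, is a hetero-Diels-Alder reaction of a diene with a heterodienophile.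

What should we make of this from the structures alone? The forecaster reasoned that the five-membered ring would pay a cost once disrupted. The forecaster argued that the formyl and difluoromethyl groups would leave both partners poor in electrons, so that polarization should give no strong push. The forecaster expected a sluggish step with its saddle point above the separated molecules. The forecaster reasoned that a carbonyl partner would give weak new bonds, and it expected the lost carbon-oxygen double bond to leave the product downhill, though that reason is mistaken: losing the π bond costs energy, which the new bonds have to repay.

So how high is the climb? For the numbers ahead, unless the sentence names something else, read every energy as electronic energy at ωB97M-V/def2-TZVP on geometries from B3LYP-D3(BJ)/def2-SVP in the gas phase and every barrier as measured from the separated molecules. The calculation arrives at a barrier of 20.4 kcal/mol in electronic energy above the separated molecules at ωB97M-V/def2-TZVP//B3LYP-D3(BJ)/def2-SVP in the gas phase. As to the height of the climb, the blind forecast of 27.0 kcal/mol for the barrier in electronic energy above the separated molecules at ωB97M-V/def2-TZVP//B3LYP-D3(BJ)/def2-SVP in the gas phase lies 6.6 kcal/mol over the calculated value.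

We can also start the count where the two partners already sit as a pair, and the calculation then gives a barrier of 23.5 kcal/mol in electronic energy above the complex of the two partners at ωB97M-V/def2-TZVP//B3LYP-D3(BJ)/def2-SVP in the gas phase. Now we hold the two starting points up against each other. Counted from the complex of the two partners the barrier in electronic energy at B3LYP-D3(BJ)/def2-SVP in the gas phase is 5.5 kcal/mol higher than counted from the separated molecules. The depth of the complex is no sharp number here: in a double-zeta basis close partners borrow each other's basis functions, and that lowers both the complex and the transition state by a few kcal/mol against the separated molecules.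

Now we change the method. On the geometries optimised at B3LYP-D3(BJ)/def2-SVP, the saddle point's and those of the minima on both sides, the barrier in electronic energy above the separated molecules in the gas phase comes to 17.2 kcal/mol at B3LYP-D3(BJ)/def2-SVP, 19.9 kcal/mol at M06-2X/6-311+G(d,p), 21.2 kcal/mol at ωB97X-D/6-311+G(d,p), 23.1 kcal/mol at ωB97X-D/def2-TZVP and 20.4 kcal/mol at ωB97M-V/def2-TZVP. Taking the shifts one at a time, set against B3LYP-D3(BJ)/def2-SVP, M06-2X/6-311+G(d,p)//B3LYP-D3(BJ)/def2-SVP raises the barrier, counted from the separated molecules, by 2.7 kcal/mol; both barriers are in electronic energy in the gas phase. Next, set against B3LYP-D3(BJ)/def2-SVP, ωB97X-D/6-311+G(d,p)//B3LYP-D3(BJ)/def2-SVP raises the barrier, counted from the separated molecules, by 4.0 kcal/mol; both barriers are in electronic energy in the gas phase. Beside these two, set against B3LYP-D3(BJ)/def2-SVP, ωB97X-D/def2-TZVP//B3LYP-D3(BJ)/def2-SVP raises the barrier, counted from the separated molecules, by 5.9 kcal/mol; both barriers are in electronic energy in the gas phase.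

Last we swap the surroundings. At B3LYP-D3(BJ)/def2-SVP, in electronic energy, a conductor-like polarizable continuum model of toluene in place of the gas phase moves the barrier, counted from the separated molecules, by 0.3 kcal/mol: the two values count as about the same. With the second model of that medium, at B3LYP-D3(BJ)/def2-SVP, in electronic energy, the SMD (solvation model based on density) continuum model of toluene in place of the gas phase moves the barrier, counted from the separated molecules, by 0.5 kcal/mol: the two values count as about the same. A further medium comes next, and at B3LYP-D3(BJ)/def2-SVP, in electronic energy, a conductor-like polarizable continuum model of acetonitrile in place of the gas phase moves the barrier, counted from the separated molecules, by 0.5 kcal/mol: the two values count as about the same. With its second model, at B3LYP-D3(BJ)/def2-SVP, in electronic energy, the SMD (solvation model based on density) continuum model of acetonitrile in place of the gas phase lowers the barrier, counted from the separated molecules, by 1.3 kcal/mol.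

Where does the step lead? The path ends with a -1.5 kcal/mol reaction energy in electronic energy between the minima at the two ends of the path at ωB97M-V/def2-TZVP//B3LYP-D3(BJ)/def2-SVP in the gas phase. The calculation also shows a 4.1 kcal/mol reaction energy in electronic energy between the minima at the two ends of the path at B3LYP-D3(BJ)/def2-SVP in the gas phase. It further gives a -4.6 kcal/mol reaction energy in electronic energy between the separate, relaxed molecules of the two sides at ωB97M-V/def2-TZVP//B3LYP-D3(BJ)/def2-SVP in the gas phase. The blind forecast of -4.0 kcal/mol for the reaction energy in electronic energy between the separate, relaxed molecules of the two sides at ωB97M-V/def2-TZVP//B3LYP-D3(BJ)/def2-SVP in the gas phase lies 0.6 kcal/mol over the calculated value and counts as a hit.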